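`C[C:4]1(C)[C:5](=O)[O:2][C@@H:7]1C=O`

Two methyl groups sit on C4, and a hydrogen and an aldehyde group sit on C7, in the step `C[C:4]1(C)[C:5](=O)[O:2][C@@H:7]1C=O>>C[C:4](C)=[CH:7]C=O.O=[C:5]=[O:2]`. The step drawn here, read from left to right, is a loss of carbon dioxide from a beta-lactone ([2+2] cycloreversion to an alkene). The reactant `C[C:4]1(C)[C:5](=O)[O:2][C@@H:7]1C=O` is a four-membered ring of C4, C5, O2 and C7. C5 is the lactone carbonyl carbon, bearing its own oxygen outside the ring, and it is bonded to C4 and to the ring oxygen O2. O2 links C5 to C7, and C7 is the one stereocentre drawn. C4-C5 breaks and C7-O2 breaks. C4-C7 rises to a double bond in `CC(C)=CC=O`, an unsaturated aldehyde in which that double bond stands next to the aldehyde group. O2-C5 rises to a double bond in `O=[C:5]=[O:2]`, carbon dioxide, whose carbon is C5. The zero of every barrier is the reactant at its lowest located minimum; every structure stays as optimised in the gas phase; a solvent model changes the energy alone; one level serves throughout, B3LYP-D3(BJ)/def2-SVP, and the energies are electronic. From the gas phase to a conductor-like polarizable continuum model of toluene this step's barrier goes from 40.5 kcal/mol to 40.2 kcal/mol, a shift of -0.3 kcal/mol with the change of medium. With 172 steps of this class counted, the shift of the barrier has -2.1 kcal/mol as its median and -3.5 kcal/mol to -0.3 kcal/mol as the span of eight in ten; this step, itself counted, lies at the upper edge of that span. If a further step of this class is in question, the estimate of the barrier in the conductor-like model of toluene is the value in the gas phase less 2.1 kcal/mol; that estimate has a margin of 1.8 kcal/mol, the farthest that the span runs from its median; such a margin leaves the continuum model's own error aside; more than half of the median shift is margin here (1.8 kcal/mol of 2.1 kcal/mol): the direction carries to a further step, the size much less so. Worked through for this step, 40.5 kcal/mol less 2.1 kcal/mol equals 38.4 kcal/mol, and the calculation in the conductor-like model of toluene has 40.2 kcal/mol; the two lie 1.8 kcal/mol apart, inside the margin; had nothing been taken off, only 0.3 kcal/mol would lie between the two: this step is served better without the rule.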